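On seeing the structures, the forecaster thought of a carbene insertion into a carbon-hydrogen bond, told in the other direction. The forecaster pictured the saturated amine giving up a divalent carbon that would keep only its amino group and a hydrogen.

What do the drawn structures themselves say? The reactant is `CNC[C:6](C)(N)[CH2:8][NH2:7]`. The products are `[NH2+:7]=[CH-:8]` and `CNC[CH:6](C)N`. C6-C8 breaks, C8-H8 breaks and C6-H8 forms. The three reacting atoms C6, C8 and H8 make up a ring of three at the transition state.

How high did the forecaster think the barrier would be? The forecaster reasoned that trading two strong bonds for one new bond and a lone pair should cost a great deal of energy. It reasoned that the lone pair of the amino group would feed the empty orbital of the divalent carbon, and that this alone would make the fragment viable. The hydrogen transfer was expected to add a small further cost above the products.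

Where did the forecaster place the transition state? The forecaster argued that products so high in energy should stamp their look on it, so a late transition state was expected.

What did that mean for the lengths? The forecaster expected the carbon-carbon bond to be largely gone and greatly stretched. It thought that the hydrogen would sit between the two carbons, and that its bond to the departing carbon would be considerably elongated.

What does the geometry at the saddle point look like? The calculation gives 1.49 Å for C6-H8 and 1.18 Å for C8-H8 and 2.36 Å for C6-C8 at the transition state. On the two bonds to the hydrogen: C6-H8 at the transition state, 1.49 Å, is longer than C8-H8, 1.18 Å.

How far has each bond changed there? A word on terms: by bond order is meant the Wiberg bond order in the IAO basis, by charge the IAO charge, at B3LYP-D3(BJ)/def2-SVP on the data set's geometries. For the carbon-carbon bond, C6-C8 stands at 52% of its change in bond order at the transition state. For the two bonds to hydrogen, C6-H8 stands at 28% of its change in bond order, and C8-H8 stands at 29% of its change in bond order. Over all of them, the three forming and breaking bonds have made 36% of their change in bond order on average. The calculation also gives a bond order of 1.36 for C8-N7 and -0.27 e on C8.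

How high is the barrier? On the convention: what follows is electronic energy at B3LYP-D3/TZVP in the gas phase wherever nothing else is named, with each barrier counted from the reactant as the data set optimised it on its own. The energies are the RGD1 data set's own, at B3LYP-D3/TZVP; the set assigned the saddle point to this reaction with a trained classifier and reports no path followed from it at a DFT level; bond orders and charges are ours, at B3LYP-D3(BJ)/def2-SVP on the data set's geometries. The calculation gives a barrier in electronic energy at B3LYP-D3/TZVP in the gas phase (above the reactant as the data set optimised it on its own) that comes to 76.1 kcal/mol. Between the two sides it gives a 55.5 kcal/mol reaction energy in electronic energy at B3LYP-D3/TZVP in the gas phase (between the molecules of the two sides, each as the data set optimised it on its own). For the back reaction it gives a reverse barrier of 20.6 kcal/mol in electronic energy at B3LYP-D3/TZVP in the gas phase (above the separate products, each as the data set optimised it on its own). At this level, that is more than the small further cost above the products that the forecaster expected.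

What became of the forecast, item by item? On the barrier: the blind forecast of 82.0 kcal/mol for the barrier in electronic energy at B3LYP-D3/TZVP in the gas phase (above the reactant as the data set optimised it on its own) was 5.9 kcal/mol too high. On the position of the saddle point: the blind forecast that the transition state would be late does not hold: the saddle point is early. On the bond from the hydrogen to the departing carbon: the blind forecast of 1.30 Å for C8-H8 at the transition state was 0.12 Å too long, which counts as a hit. On the carbon-carbon bond: the forecast of 2.15 Å for C6-C8 was 0.21 Å too short.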